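Student: How high is the barrier of this rearrangement, and how does the number depend on the level at which it is evaluated?

Tutor: Let us begin with the bonds. In `c1ccc(O[C@@H:2]([O:6][CH:1]=[CH2:5])[CH:8]=[CH2:4])cc1` a new bond C5-C4 forms between the two methylene ends, and the bond O6-C2 breaks. Around these two events the double bonds shift. C1-O6 rises to a double bond and C2-C8 rises to a double bond, while C5-C1 drops to a single bond and C8-C4 drops to a single bond. What comes out is the aldehyde `c1ccc(O/[CH:2]=[CH:8]\[CH2:4][CH2:5][CH:1]=[O:6])cc1`, in which the phenoxy group still stands on C2.

Follow the atoms round: C5, C1, O6, C2, C8, C4, and back to C5 through the new bond. At the saddle point these reacting atoms form a ring of six atoms, and its shape is a chair. The saddle point and the minima on both sides were optimised at B3LYP-D3(BJ)/def2-SVP; every other level named below is a single point on those structures.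

Now your question needs an energy, and an energy needs a convention: barriers are counted from the reactant at its lowest located minimum; unless something else is named they are given in electronic energy, in the gas phase, at B3LYP-D3(BJ)/def2-SVP. How high is the climb at the geometry's own level? The optimised structures give a 23.8 kcal/mol barrier in electronic energy above the reactant at its lowest located minimum at B3LYP-D3(BJ)/def2-SVP in the gas phase. And what does the step release? Here we have a -16.1 kcal/mol reaction energy in electronic energy between the separate, relaxed molecules of the two sides at B3LYP-D3(BJ)/def2-SVP in the gas phase.

What do the other levels make of the same saddle point? Take the relatives of the geometry's level to start with. One of them yields a 25.6 kcal/mol barrier in electronic energy above the reactant at its lowest located minimum at B3LYP/6-31G(d)//B3LYP-D3(BJ)/def2-SVP in the gas phase; set against B3LYP-D3(BJ)/def2-SVP, B3LYP/6-31G(d)//B3LYP-D3(BJ)/def2-SVP raises the barrier, counted from the reactant at its lowest located minimum, by 1.7 kcal/mol, both in electronic energy in the gas phase. Next comes a 22.9 kcal/mol barrier in electronic energy above the reactant at its lowest located minimum at B3LYP-D3(BJ)/def2-TZVP//B3LYP-D3(BJ)/def2-SVP in the gas phase, and set against B3LYP-D3(BJ)/def2-SVP, B3LYP-D3(BJ)/def2-TZVP//B3LYP-D3(BJ)/def2-SVP moves the barrier, counted from the reactant at its lowest located minimum, by 1.0 kcal/mol, which counts as about the same, both in electronic energy in the gas phase.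

Then a different family. The single point there comes out as a 30.6 kcal/mol barrier in electronic energy above the reactant at its lowest located minimum at M06-2X/6-311+G(d,p)//B3LYP-D3(BJ)/def2-SVP in the gas phase, and set against B3LYP-D3(BJ)/def2-SVP, M06-2X/6-311+G(d,p)//B3LYP-D3(BJ)/def2-SVP raises the barrier, counted from the reactant at its lowest located minimum, by 6.8 kcal/mol, both in electronic energy in the gas phase. With the other basis set, set against B3LYP-D3(BJ)/def2-SVP, M06-2X/def2-TZVP//B3LYP-D3(BJ)/def2-SVP raises the barrier, counted from the reactant at its lowest located minimum, by 7.6 kcal/mol, both in electronic energy in the gas phase. The reaction energies of these two are a -14.7 kcal/mol reaction energy in electronic energy between the separate, relaxed molecules of the two sides at M06-2X/6-311+G(d,p)//B3LYP-D3(BJ)/def2-SVP in the gas phase and a -13.4 kcal/mol reaction energy in electronic energy between the separate, relaxed molecules of the two sides at M06-2X/def2-TZVP//B3LYP-D3(BJ)/def2-SVP in the gas phase.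

One level remains, with a -15.0 kcal/mol reaction energy in electronic energy between the separate, relaxed molecules of the two sides at ωB97M-V/def2-TZVP//B3LYP-D3(BJ)/def2-SVP in the gas phase. As for its barrier, set against B3LYP-D3(BJ)/def2-SVP, ωB97M-V/def2-TZVP//B3LYP-D3(BJ)/def2-SVP raises the barrier, counted from the reactant at its lowest located minimum, by 6.9 kcal/mol, both in electronic energy in the gas phase.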